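Which bonds change in the step `CCOC(=O)[C:9](C(=[OH+])[CH:4]=[CH2:2])=[CH2:5]>>CCOC(=O)[C:9]1=C(O)[CH+:4][CH2:2][CH2:5]1`, and how high is its barrier?

The reactant `[CH2:2]=[CH:4]C(=[OH+])[C:9](=[CH2:5])C(=O)OCC` is built on a protonated carbonyl group, and the carbon of that group bears two alkenyl arms. On one side stands a vinyl group, with C4 joined by a double bond to the methylene end C2. On the other side stands C9, which holds the ethyl ester group and is joined by a double bond to the methylene end C5. The ester group stands on the neighbour of C5, while C2 bears two hydrogens and has C4 as its one carbon neighbour. As drawn, the formal positive charge stands on the oxygen.

C2 and C5 are the two ends of one carbon chain that runs through C4, the carbonyl carbon and C9, so a bond between them closes a ring. The product `CCOC(=O)[C:9]1=C(O)[CH+:4][CH2:2][CH2:5]1` holds a five-membered ring. C2-C5 forms, and it is the one new bond of the step. C2-C4 drops to a single bond. C9-C5 drops to a single bond. As drawn, the ring of the product holds one double bond, between C9 and the carbon that bears the hydroxyl group, and the ester group stays on C9. The formal positive charge stands on C4 in that structure, and the oxygen is neutral there.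

What does this ring closure cost?

Energies are electronic, at B3LYP-D3(BJ)/def2-SVP; the barrier is counted from the minimum at the reactant end of the path; each number in a solvent rests on single points at the gas-phase geometries and is set against the gas phase; 0.5 kcal/mol or less counts as about the same. For this ring closure the calculation gives a barrier of 22.0 kcal/mol in the gas phase. In the conductor-like model acetonitrile lowers the barrier by 3.1 kcal/mol and toluene lowers it by 1.7 kcal/mol. In SMD acetonitrile lowers the barrier by 4.2 kcal/mol and toluene lowers it by 2.4 kcal/mol. The two continuum models part most for acetonitrile: SMD gives a barrier 1.1 kcal/mol lower than the conductor-like model. Charges are IAO charges. The labelled atoms are C2 and C4 of the vinyl group, the methylene end C5 and the ester-bearing carbon C9; C2-C5 forms, C2-C4 drops to a single bond and C9-C5 drops to a single bond. Signs aside, the labelled atoms bear about as much charge at the transition state as at the reactant end of the path. Of every 100 steps computed alike whose labelled atoms bear about as much charge, signs aside, at the transition state, acetonitrile in the conductor-like model lowers the barrier in 51, leaves it about the same in 33 and raises it in 16: this step is one of the 51 with the lower barrier; in SMD acetonitrile lowers this step's barrier.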